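The ring of `C[CH:6]1[CH2:3][C:2](=O)[NH:9]1` has four atoms: C6, N9, C2 and C3. C6 bears a methyl group and is joined to N9, which carries one hydrogen. C2 is the carbonyl carbon, and C3 is a methylene. In `C[CH:6]1[NH:9][C:2](=O)[CH:3]1C` one hydrogen on C3 is replaced by a methyl group, and nothing besides. The labelled reaction of the hydrogen member is `C[CH:6]1[NH:9][C:2](=O)[CH2:3]1>>[H]/[N:9]=[CH:6]/C.O=[C:2]=[CH2:3]`.

What must happen to the ring? C6-C3 breaks and N9-C2 breaks, and the two fragments part as an imine, `[H]/N=C/C`, and a ketene, `C=C=O` or `CC=C=O`. The varied group therefore sits directly on an atom that gives up a bond.

What would one say from the structures alone? The forecaster reasoned that a methyl group on C3 should weaken the C6-C3 bond a little. It reasoned that the alkyl group would also stabilise the double-bond character growing between C3 and C2. The two neighbouring methyl groups were thought to raise the reactant, and that penalty should be relieved as the ring opens. The forecaster expected no compensating effect on the nitrogen side. It therefore expected the methyl member to react over the lower barrier.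

For every energy that follows, the level is ωB97M-V/def2-TZVP//B3LYP-D3(BJ)/def2-SVP in the gas phase and the energies are given in electronic energy, unless something else is named; a barrier is counted from the minimum at the reactant end of the path. On the order of the two members, the blind forecast that the methyl member would have the lower barrier does not hold: the barrier in electronic energy above the minimum at the reactant end of the path at ωB97M-V/def2-TZVP//B3LYP-D3(BJ)/def2-SVP in the gas phase for the methyl member, 72.3 kcal/mol, is higher than that for the hydrogen member, 69.1 kcal/mol. As to the size of the gap, the blind forecast of 2.5 kcal/mol for the gap by which the methyl member would lie below the other, both barriers taken in electronic energy above the minimum at the reactant end of the path at ωB97M-V/def2-TZVP//B3LYP-D3(BJ)/def2-SVP in the gas phase, came out 5.7 kcal/mol too large. Set side by side, the barrier in electronic energy above the minimum at the reactant end of the path at ωB97M-V/def2-TZVP//B3LYP-D3(BJ)/def2-SVP in the gas phase of the methyl member lies 3.2 kcal/mol above that of the hydrogen member.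

Which bond does one ask about next? The methyl group stands on C3, and C6-C3 is the ring bond at that atom. According to the optimised structures, C6-C3 at the transition state of the hydrogen member, 2.48 Å, is shorter than that bond at the transition state of the methyl member, 2.60 Å.

How far has each bond come? Here the charges are IAO charges and the bond orders are of Wiberg's kind, in the IAO basis, at B3LYP-D3(BJ)/def2-SVP. In the calculation, at the transition state of the hydrogen member, N9-C2 is less advanced than C6-C3, and C6-C3 is further along than N9-C2 at the transition state of the methyl member. Along the path, the transition state is late in both members.

What charge sits on the substituted carbon? The computed values say that the charge on C3 at the transition state of the hydrogen member, -0.46 e, is more negative than that at the transition state of the methyl member, -0.26 e. Elsewhere in the ring, the two members are about the same in the N9-C2 distance, the charge on N9 and the charge on C6, all at the transition state.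

Where does the step end? For the products, the reaction energy in electronic energy between the minima at the two ends of the path at ωB97M-V/def2-TZVP//B3LYP-D3(BJ)/def2-SVP in the gas phase for the methyl member, 34.0 kcal/mol, is higher than that for the hydrogen member, 31.4 kcal/mol.

Does the C6-C3 distance at the transition state go along with the barrier in this pair?

In this pair the lower barrier in electronic energy above the minimum at the reactant end of the path at ωB97M-V/def2-TZVP//B3LYP-D3(BJ)/def2-SVP in the gas phase goes with the shorter C6-C3 distance at the transition state.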